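Reading the labels off `C[N:2]([C:7](c1cccc([N+](=O)[O-])c1)=[O:8])[SiH:5](C)C>>C/[N:2]=[C:7](\c1cccc([N+](=O)[O-])c1)[O:8][SiH:5](C)C`, the bond to make is Si5-O8 and the bond to break is Si5-N2. The step drawn here, read from left to right, is a 1,3-shift of a silyl group from nitrogen to oxygen.

Left side, for my notes: an amide. Its nitrogen, N2, has three partners: a methyl group, the carbonyl carbon C7 and the silicon Si5, and it carries no hydrogen. C7 is double-bonded to O8 and also carries a benzene ring, with a nitro group meta to C7. Si5 carries one hydrogen and two methyl groups. In this molecule O8 has a single partner, C7, and no bond to silicon.

Right side: a silyl imidate, an isomer of the amide. O8 has two single bonds, one to C7 and one to Si5. C7-O8 drops to a single bond, and N2-C7 rises to a double bond. N2 is left with two partners, C7 and its methyl group. The drawing fixes the geometry of the new double bond: the methyl group on N2 stands trans to O8 and cis to the benzene ring. Si5 has four bonds on each side, with O8 in the place of N2 as its heteroatom partner. The only formal charges on either side belong to the nitro group; N2, C7, O8 and Si5 carry none as drawn.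

Only the level of the energy changes: the geometries are those of B3LYP-D3(BJ)/def2-SVP; the energies are electronic, in the gas phase; reaction energies are differences between the reactant and the product, each at its lowest located minimum. At M06-2X/def2-TZVP this step's reaction energy is 1.1 kcal/mol; at ωB97M-V/def2-TZVP it is 2.0 kcal/mol; that is a shift of +0.9 kcal/mol. Over 198 counted steps of this class, the shift has a median of +0.9 kcal/mol, eight of ten from +0.5 kcal/mol to +1.4 kcal/mol; among those counted, this step lies inside that span. As to a further step of the class, its reaction energy at M06-2X/def2-TZVP plus 0.9 kcal/mol stands for the one at ωB97M-V/def2-TZVP; the margin is 0.5 kcal/mol, as far as that span reaches from the median; it is the shift's spread that the margin measures: how near either level comes to the true value is another matter. Worked on this step, 1.1 kcal/mol plus 0.9 kcal/mol makes 2.0 kcal/mol: the value at ωB97M-V/def2-TZVP, to the tenth.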